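We begin with what the forecaster could see and what it could not: it had the structures, the bonds marked as changing and the question asked, and it had no number from the calculation. Let us put the same thing on our board: `c1c(C(=O)N/N=C2\C(=O)Nc3ccccc32)[c:2](O)[cH:6][cH:9]c1.[CH3:7]>>c1cc2NC(/C(c2cc1)=N\NC(C1C=C[CH:9][C@@H:6]([CH3:7])[C:2]=1O)=O)=O`. On the left we have the substrate and the methyl radical. Look at the hydroxybenzoyl ring of the substrate. C2 carries the hydroxyl group, and its neighbour C6 carries a hydrogen and is also bonded to C9. Between the two sides the new bond C6-C7 forms, joining the methyl carbon C7 to that ring carbon. In the product, C9-C6 and C6-C2 each drop to a single bond, and C6 carries the methyl group. In kind, the step is an attack of a small carbon radical on a carbon of a six-membered aromatic ring.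

Now let us follow the forecaster's thinking. The forecaster reasoned that the ring would have to give up part of its aromatic stabilization while the new sigma bond was weak. The forecaster judged a plain benzene ring to be the parent case, and it expected the substituents to change the barrier only slightly. The forecaster reasoned that spin in the adduct would be shared among C2, C9 and the ring carbon para to C6. The hydroxyl group on C2 should then give a little lone-pair stabilization. The acyl group should offer little direct delocalization, though its electron-withdrawing character should mildly suit a slightly nucleophilic methyl radical. These effects were thought to bring the barrier slightly below the parent value. The forecaster reasoned that an exothermic step would have an early transition state, so it expected the forming bond to remain long.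

Now we turn to the calculation. For the rest of the board, the scale is gas-phase electronic energy, from the separated molecules. A neural network potential named OrbMol v2 provided the energies and structures. We write down the energy of the whole step first: the two sides differ by a -19.9 kcal/mol reaction energy, between the isolated, relaxed molecules of both sides. The climb comes out as a 7.8 kcal/mol barrier. The blind guess of 7.5 kcal/mol for the barrier was 0.3 kcal/mol too low. The path started from a single initial conformer.

Next we look at the ring around C6, one bond at a time. The computation shows a C9-C6 separation of 1.38 Å at the path's start, C9-C6 at 1.40 Å at the saddle and C9-C6 at 1.49 Å at the path's product end. On the hydroxyl side of C6 we find C6-C2 of length 1.40 Å at the path's start, C6-C2 at 1.42 Å in the transition state and C6-C2 at 1.50 Å in the path's last minimum.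

That leaves the new bond itself. We write up C6-C7 at 1.54 Å at the path's end, and beside it C6-C7 at 2.21 Å at the saddle. The guess of 2.29 Å for C6-C7 proved 0.08 Å too long. The potential imitates ωB97M-V with def2-TZVPD. One shift fitted to DFT on like steps raised the energy of the separated reactants by four tenths of a kcal/mol.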